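In the reaction `FC(F)(F)[C:8]1=[C:1](c2cccc(Cl)c2)[CH2:2][C:3](=[O:7])[CH2:9]1>>[O+:7]#[C-:3].FC(F)(F)[C:8]([C:1](c1cccc(Cl)c1)=[CH2:2])=[CH2:9]`, the carbonyl carbon C3 has a methylene group on either side, C2 and C9, and the next carbons out, C1 and C8, carry a meta-chlorophenyl group and a trifluoromethyl group respectively. The step drawn here, read from left to right, is a cheletropic loss of carbon monoxide from a cyclic ketone to a diene. The reactant `[O:7]=[C:3]1[CH2:2][C:1](c2cccc(Cl)c2)=[C:8](C(F)(F)F)[CH2:9]1` is a five-membered carbon ring whose atoms run C1, C2, C3, C9, C8 and back to C1. It holds two double bonds: C3-O7 in the ketone group and C1-C8 in the ring. C2 and C9 each bear two hydrogens and no other substituent. C1 and C8 bear no hydrogen, and their two substituents differ, so the two sides of the ring differ as drawn. Both ring bonds at C3 break in this one step: C2-C3 and C9-C3. No new bond forms between separate atoms; each remaining change is one of bond order. C3 departs with O7, and C3-O7 rises to a triple bond in `[C-:3]#[O+:7]`, drawn with a formal negative charge on C3 and a formal positive charge on O7. In the carbon framework, C2-C1 rises to a double bond, C8-C9 rises to a double bond, and C1-C8 drops to a single bond. The diene `[CH2:2]=[C:1]([C:8](=[CH2:9])C(F)(F)F)c1cccc(Cl)c1` is an open chain of four carbons with two new methylene ends, C2 and C9, while C1 keeps the meta-chlorophenyl group and C8 the trifluoromethyl group. Gas phase, electronic energies, barriers from the reactant at its lowest located minimum; the geometries come from B3LYP-D3(BJ)/def2-SVP. The barrier of this step: 55.2 kcal/mol at B3LYP-D3(BJ)/def2-SVP; 51.6 kcal/mol at B3LYP-D3(BJ)/def2-TZVP; the move, -3.6 kcal/mol. Of its class 378 steps are computed alike: for them that move has a median of -3.5 kcal/mol, and eight of ten lie between -4.0 kcal/mol and -2.7 kcal/mol: this step lies inside that span. In eight of ten or more of these steps the class's median, added to the barrier at B3LYP-D3(BJ)/def2-SVP, gave the barrier at B3LYP-D3(BJ)/def2-TZVP to within 0.8 kcal/mol: on a next step of the class computed alike allow for that much. For this step the sum is 51.7 kcal/mol and the barrier at B3LYP-D3(BJ)/def2-TZVP 51.6 kcal/mol: 0.1 kcal/mol apart, within the allowance.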